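Read the drawing before touching any number. `CC[c:4]1o[cH:8][cH:5][cH:1]1` is a furan with an ethyl group on C4, the ring carbon next to the oxygen; C8, on the other side of that oxygen, carries just hydrogen. C1 and C5 sit between C4 and C8, each with its hydrogen. `Fc1cc(F)cc([CH:6]=[O:2])c1` is an aldehyde: C6 is the carbonyl carbon, joined to O2 and to a phenyl ring with two fluorines, and O2 carries nothing else.

There are two ways to join these, depending on which ring carbon takes C6. The meta pairing as drawn: `CC[c:4]1o[cH:8][cH:5][cH:1]1.Fc1cc(F)cc([CH:6]=[O:2])c1>>CC[C@@:4]12O[C@@H:8]([CH:5]=[CH:1]1)[C@@H:6](c1cc(F)cc(F)c1)[O:2]2`. Here C8-C6 forms and C4-O2 forms. The ortho pairing as drawn: `CC[c:4]1o[cH:8][cH:5][cH:1]1.Fc1cc(F)cc([CH:6]=[O:2])c1>>CC[C@@:4]12O[C@@H:8]([CH:5]=[CH:1]1)[O:2][C@H:6]2c1cc(F)cc(F)c1`. Here C4-C6 forms and C8-O2 forms. In both pairings C6-O2 drops to a single bond, C5-C1 rises to a double bond, and C8-C5 and C1-C4 drop to single bonds. Each pairing then splits by stereochemistry alone, into an endo and an exo path with identical bonds. Four products, then: endo meta gives `CC[C@]12C=C[C@H](O1)[C@@H](c1cc(F)cc(F)c1)O2`, exo meta gives `CC[C@@]12C=C[C@@H](O1)[C@@H](c1cc(F)cc(F)c1)O2`, endo ortho gives `CC[C@@]12C=C[C@@H](O[C@H]1c1cc(F)cc(F)c1)O2`, and exo ortho gives `CC[C@@]12C=C[C@@H](O[C@@H]1c1cc(F)cc(F)c1)O2`.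

The forecaster reasoned that the ethyl group on C4 would push the largest frontier coefficient to C8. It reasoned that the two fluorines would make the aldehyde strongly electron poor and give C6 the largest coefficient on that side. The forecaster expected that matching large with large would join C8 to C6 and close O2 onto C4. The forecaster argued that the ortho pairing would force a carbon-carbon bond between the substituted C4 and the aryl-bearing C6, with a poorer orbital match. The forecaster expected that both ortho paths would lie above both meta paths. It reasoned that the flat aryl ring should gain contact with the furan in an endo approach, and that endo meta should come lowest. The forecaster judged that on the ortho paths the aryl and ethyl groups would already be pressed together, and that exo ortho should lie below endo ortho. The barriers should then rise in the order endo meta, exo meta, exo ortho, endo ortho.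

Convention first: unless something else is named, an energy here is an electronic energy at ωB97M-V/def2-TZVP on geometries from B3LYP-D3(BJ)/def2-SVP in the gas phase and a barrier is counted from the separated molecules. The blind forecast that the barriers would rise in the order the endo meta path, the exo meta path, the exo ortho path and the endo ortho path holds as far as the calculation tells them apart: in rising order of the barrier in electronic energy above the separated molecules at ωB97M-V/def2-TZVP//B3LYP-D3(BJ)/def2-SVP in the gas phase: the endo meta path, 19.8 kcal/mol, and the exo meta path, 20.6 kcal/mol, about the same; the endo ortho path, 21.8 kcal/mol, and the exo ortho path, 22.8 kcal/mol, about the same.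

Take the meta pair on its own. The barrier in electronic energy above the separated molecules at ωB97M-V/def2-TZVP//B3LYP-D3(BJ)/def2-SVP in the gas phase of the exo meta path and that of the endo meta path lie 0.8 kcal/mol apart, which counts as about the same. The endo meta path and the exo meta path lie too close to name a winner. Now across the two pairings, endo against endo: the barrier in electronic energy above the separated molecules at ωB97M-V/def2-TZVP//B3LYP-D3(BJ)/def2-SVP in the gas phase of the endo meta path lies 2.0 kcal/mol below that of the endo ortho path. Then the endo meta path against the exo ortho path: the barrier in electronic energy above the separated molecules at ωB97M-V/def2-TZVP//B3LYP-D3(BJ)/def2-SVP in the gas phase of the exo ortho path lies 3.0 kcal/mol above that of the endo meta path.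

Next, the transition states themselves. On all four paths the reacting atoms form a ring of six atoms. A note for the bond numbers: the bond orders are of Wiberg's kind, in the IAO basis and the charges are IAO charges, at B3LYP-D3(BJ)/def2-SVP. The transition state is central in all four paths. For the meta pair, the two forming bonds have made 54% of their change in bond order on average at the transition state of the endo meta path, and the two forming bonds have made 53% of their change in bond order on average at the transition state of the exo meta path. For the ortho pair, the two forming bonds have made 54% of their change in bond order on average at the transition state of the endo ortho path, and the two forming bonds have made 55% of their change in bond order on average at the transition state of the exo ortho path. Bond by bond on the meta side, at the transition state of the endo meta path, C4-O2 is less advanced than C8-C6, and at the transition state of the exo meta path, C8-C6 is further along than C4-O2. In rising order of the synchronicity at the transition state: the endo meta path, 0.80, and the exo meta path, 0.81, about the same; the endo ortho path, 0.87, and the exo ortho path, 0.91, about the same.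

Charges go side by side next, with O2 the atom to watch. The calculation places a charge of -0.50 e on O2 at the transition state of the endo meta path, beside a charge of -0.49 e on O2 at the transition state of the exo meta path. For the ortho paths it places a charge of -0.47 e on O2 at the transition state of the endo ortho path, beside a charge of -0.46 e on O2 at the transition state of the exo ortho path. Does the charge on O2 at the transition state go along with the barrier here?

Among the four paths, in every pair that differs in both, the lower barrier in electronic energy above the separated molecules at ωB97M-V/def2-TZVP//B3LYP-D3(BJ)/def2-SVP in the gas phase goes with the more negative charge on O2 at the transition state; in one further pair the barrier differs though that charge does not.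

Next, the reaction energies. In rising order of the reaction energy in electronic energy between the separate, relaxed molecules of the two sides at ωB97M-V/def2-TZVP//B3LYP-D3(BJ)/def2-SVP in the gas phase: the endo meta path, 0.0 kcal/mol, and the exo meta path, 0.1 kcal/mol, about the same; the endo ortho path, 1.2 kcal/mol, and the exo ortho path, 1.3 kcal/mol, about the same. Does the reaction energy go along with the barrier here?

Among the four paths, in every pair that differs in both, the lower barrier in electronic energy above the separated molecules at ωB97M-V/def2-TZVP//B3LYP-D3(BJ)/def2-SVP in the gas phase goes with the lower reaction energy between the separate, relaxed molecules of the two sides.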